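Let us start at the board with what the drawing gives us: `FC(F)(F)c1cccc(C[S:4][O:2][CH2:9][C:1]#[CH:3])c1>>FC(F)(F)c1cccc(C[S@@:4]([CH:3]=[C:1]=[CH2:9])=[O:2])c1`. Sulfur S4 carries a benzyl methylene on one side and O2 on the other. O2 is tied to the methylene C9, C9 to the alkyne carbon C1, and C1 to the terminal carbon C3. We see the five atoms S4, O2, C9, C1 and C3 close into a ring at the transition state. C3-S4 forms and C9-O2 breaks. C1-C9 rises to a double bond, O2-S4 rises to a double bond, and C1-C3 drops from a triple to a double bond.

Now we draw the other member, `[CH:3]#[C:1][CH2:9][O:2][S:4]Cc1ccc(OC)cc1`. Its one change lies on the aryl ring of that benzyl group: 4-methoxyphenyl stands in the place of 3-(trifluoromethyl)phenyl. That ring sits on the methylene attached to S4. It is one carbon away from a reacting atom, and it gains or loses no bond itself.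

The forecaster reasoned that S4 would take on positive character during the step. It reasoned that O2 would take on negative character as its bond to C9 loosened. The forecaster expected a group feeding electron density toward the benzylic position to ease that build-up. It expected a withdrawing group to make sulfur a poorer donor. The forecaster judged 4-methoxyphenyl to be a donor and 3-(trifluoromethyl)phenyl to be a withdrawer. It reasoned that the methylene would insulate S4 and would pass on only a slight shift. The forecaster concluded that the 4-methoxyphenyl member would have the lower barrier.

What follows is electronic energy at ωB97M-V/def2-TZVP on geometries from B3LYP-D3(BJ)/def2-SVP in the gas phase wherever nothing else is named, with each barrier counted from the reactant at its lowest located minimum. On the order of the two members, the blind forecast that the 4-methoxyphenyl member would have the lower barrier holds: the barrier in electronic energy above the reactant at its lowest located minimum at ωB97M-V/def2-TZVP//B3LYP-D3(BJ)/def2-SVP in the gas phase for the 3-(trifluoromethyl)phenyl member, 24.2 kcal/mol, is higher than that for the 4-methoxyphenyl member, 21.7 kcal/mol. Between the two barriers, the barrier in electronic energy above the reactant at its lowest located minimum at ωB97M-V/def2-TZVP//B3LYP-D3(BJ)/def2-SVP in the gas phase of the 4-methoxyphenyl member lies 2.5 kcal/mol below that of the 3-(trifluoromethyl)phenyl member. The blind forecast of 0.6 kcal/mol for the gap by which the 4-methoxyphenyl member would lie below the other, both barriers taken in electronic energy above the reactant at its lowest located minimum at ωB97M-V/def2-TZVP//B3LYP-D3(BJ)/def2-SVP in the gas phase, came out 1.9 kcal/mol too small, which counts as a hit.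

Now we look inside each transition state. The aryl group hangs on the methylene attached to S4, and S4 is where C3-S4 forms. We take that bond up now. C3-S4 at the transition state of the 3-(trifluoromethyl)phenyl member, 2.36 Å, is longer than that bond at the transition state of the 4-methoxyphenyl member, 2.19 Å. We want bond orders as well, and bond orders are Wiberg bond orders in the IAO basis, at B3LYP-D3(BJ)/def2-SVP. Going by bond order, the share of its change in bond order that C3-S4 has made at the transition state of the 4-methoxyphenyl member, 58%, is larger than that at the transition state of the 3-(trifluoromethyl)phenyl member, 44%.

We walk over to the other end of the ring, where C9-O2 breaks. In the same terms, the share of its change in bond order that C9-O2 has made at the transition state of the 4-methoxyphenyl member, 41%, is smaller than that at the transition state of the 3-(trifluoromethyl)phenyl member, 47%. C9-O2 at the transition state of the 3-(trifluoromethyl)phenyl member, 1.86 Å, is longer than that bond at the transition state of the 4-methoxyphenyl member, 1.77 Å.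

We can also set the two bonds against each other within one structure. C9-O2 and C3-S4 are about equally far along at the transition state of the 3-(trifluoromethyl)phenyl member. As to the position on the path, the transition state is central in both members. Looking at where the step ends, the reaction energy in electronic energy between the separate, relaxed molecules of the two sides at ωB97M-V/def2-TZVP//B3LYP-D3(BJ)/def2-SVP in the gas phase for the 3-(trifluoromethyl)phenyl member, -4.9 kcal/mol, and that for the 4-methoxyphenyl member, -4.9 kcal/mol, are about the same.

Does the C9-O2 distance at the transition state go along with the barrier here?

In this pair the lower barrier in electronic energy above the reactant at its lowest located minimum at ωB97M-V/def2-TZVP//B3LYP-D3(BJ)/def2-SVP in the gas phase goes with the shorter C9-O2 distance at the transition state.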